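`Br[c:8]1[cH:6][cH:2]o[cH:5]1.COC(=O)[C:9](F)=[CH2:7]`

The bonds change in a ring of six atoms at the saddle point: C2, C6, C8 and C5 of the furan `Brc1ccoc1`, and C7 and C9 of the fluoroacrylate `C=C(F)C(=O)OC`. With labels, the step is `Br[c:8]1[cH:6][cH:2]o[cH:5]1.COC(=O)[C:9](F)=[CH2:7]>>COC(=O)[C@:9]1(F)[C@@H:5]2O[C@@H:2]([CH:6]=[C:8]2Br)[CH2:7]1`. C2 and C5 are the two ring carbons next to the furan oxygen. C8 carries the bromine and is bonded to C5. In the alkene, C7 is the methylene end, and C9 bears both the fluorine and the ester group. Two bonds form: C2-C7 is a new bond, and C5-C9 is a new bond. Within the furan, C2-C6 drops to a single bond, C8-C5 drops to a single bond, and C6-C8 rises to a double bond. In the alkene partner, C7-C9 drops to a single bond. The product `COC(=O)[C@@:9]1(F)[CH2:7][C@@H:2]2[CH:6]=[C:8](Br)[C@H:5]1O2` is an oxygen-bridged bicycle in which the fluorinated carbon C9 is bonded to C5, the bridgehead beside the brominated carbon. The transition state is the exo one, with the ester carbonyl group s-cis to the reacting C7-C9 double bond.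

The saddle point and the minima on both sides were optimised at B3LYP-D3(BJ)/def2-SVP in the gas phase; each further level enters as a single point on those structures. What this case can show is limited to four levels and one saddle point. How high is the barrier at the level that gave the structures? What does each of the three other levels give for it? What does each give for the reaction energy?

On conventions, energies are given in electronic energy at B3LYP-D3(BJ)/def2-SVP in the gas phase, unless something else is named, and a barrier is counted from the separated molecules. For the cycloaddition, the optimising level yields a barrier in electronic energy above the separated molecules at B3LYP-D3(BJ)/def2-SVP in the gas phase that comes to 15.8 kcal/mol. The next level assigns a barrier in electronic energy above the separated molecules at M06-2X/6-31G(d)//B3LYP-D3(BJ)/def2-SVP in the gas phase that comes to 16.4 kcal/mol. Then comes a barrier in electronic energy above the separated molecules at PBE0-D3(BJ)/def2-TZVP//B3LYP-D3(BJ)/def2-SVP in the gas phase that comes to 15.4 kcal/mol. The fourth level returns a barrier in electronic energy above the separated molecules at ωB97M-V/def2-TZVP//B3LYP-D3(BJ)/def2-SVP in the gas phase that comes to 20.0 kcal/mol.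

The reaction energies are taken in the same order. The optimising level has a reaction energy of -11.2 kcal/mol in electronic energy between the separate, relaxed molecules of the two sides at B3LYP-D3(BJ)/def2-SVP in the gas phase. The second value is a reaction energy of -17.3 kcal/mol in electronic energy between the separate, relaxed molecules of the two sides at M06-2X/6-31G(d)//B3LYP-D3(BJ)/def2-SVP in the gas phase. The third is a reaction energy of -16.1 kcal/mol in electronic energy between the separate, relaxed molecules of the two sides at PBE0-D3(BJ)/def2-TZVP//B3LYP-D3(BJ)/def2-SVP in the gas phase. The fourth is a reaction energy of -15.7 kcal/mol in electronic energy between the separate, relaxed molecules of the two sides at ωB97M-V/def2-TZVP//B3LYP-D3(BJ)/def2-SVP in the gas phase.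

There remain the shifts of the barrier. Set against B3LYP-D3(BJ)/def2-SVP, M06-2X/6-31G(d)//B3LYP-D3(BJ)/def2-SVP moves the barrier, counted from the separated molecules, by 0.6 kcal/mol, which counts as about the same, both in electronic energy in the gas phase. Set against B3LYP-D3(BJ)/def2-SVP, PBE0-D3(BJ)/def2-TZVP//B3LYP-D3(BJ)/def2-SVP moves the barrier, counted from the separated molecules, by 0.4 kcal/mol, which counts as about the same, both in electronic energy in the gas phase. Set against B3LYP-D3(BJ)/def2-SVP, ωB97M-V/def2-TZVP//B3LYP-D3(BJ)/def2-SVP raises the barrier, counted from the separated molecules, by 4.2 kcal/mol, both in electronic energy in the gas phase.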